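`CC[O:3][C:2]1(CN(C)C(C)=O)[N:1]=[N:8]1>>CC[O:3][C:2]CN(C)C(C)=O.[N:1]#[N:8]`

`CC[O:3][C:2]1(COC(C)(C)C)[N:1]=[N:8]1>>CC[O:3][C:2]COC(C)(C)C.[N:1]#[N:8]`

The two reactions shown share their class: either one, taken from left to right as drawn, is a loss of dinitrogen from a diazirine to a carbene.

What stays the same in both reactions is the core: a three-membered diazirine ring on the left and, on the right, a carbene beside a free molecule of dinitrogen. The ring carbon is C2, and the two ring nitrogens are N1 and N8, joined to each other by a double bond. On the left-hand side, C2 carries an ethoxy group through O3 and also a methylene carbon. On the right-hand side, those two substituents are all that C2 has: it is the carbene centre. C2-N1 and C2-N8 break, so the ring is gone. N1-N8 rises to a triple bond, and these two atoms stand apart as dinitrogen, bonded to nothing else.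

The one group that changes hangs on the methylene carbon. In the acetyl(methyl)amino member, that carbon bears an amide nitrogen with a methyl group and an acetyl group. In the tert-butoxy member, it bears an oxygen with a tert-butyl group. The methylene carbon is bonded to C2, so the changed group sits one atom removed from C2, on the left-hand and the right-hand side alike.

Lower means more negative or less positive, and a lower member is named only where the two differ by more than 1.0 kcal/mol; only the level changes; the reaction energies stay electronic and in the gas phase; at neither level is a structure relaxed again: reactants and products stand as optimised at B3LYP-D3(BJ)/def2-SVP; for both members the reaction energy is taken between the separate, relaxed molecules of the two sides, right-hand side less left-hand side.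

The acetyl(methyl)amino member's reaction energy at B3LYP-D3(BJ)/def2-SVP amounts to 5.9 kcal/mol, the tert-butoxy member's to 3.9 kcal/mol; the two differ by 2.0 kcal/mol, with the tert-butoxy member the lower.

For the reaction energy at ωB97M-V/def2-TZVP the calculation returns -0.2 kcal/mol for the acetyl(methyl)amino member and -1.2 kcal/mol for the tert-butoxy member: too close to call, the difference being 1.0 kcal/mol.

Run the tert-butoxy member's reaction forwards and the acetyl(methyl)amino member's backwards, on paper: the energy of that exchange is the tert-butoxy member's reaction energy less the acetyl(methyl)amino member's.

The shifts from B3LYP-D3(BJ)/def2-SVP to ωB97M-V/def2-TZVP are -6.1 kcal/mol (the acetyl(methyl)amino member) and -5.1 kcal/mol (the tert-butoxy member); the difference reads -2.0 kcal/mol at B3LYP-D3(BJ)/def2-SVP and -1.0 kcal/mol at ωB97M-V/def2-TZVP and so changes by 1.0 kcal/mol.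

From 78 reactions of this class 102 pairs were formed and counted: the median shift of a reaction energy is 6.2 kcal/mol in size, the median change of a difference 0.4 kcal/mol; eight in ten differences change by 0.9 kcal/mol or less; a lower member can be named at B3LYP-D3(BJ)/def2-SVP in 64 pairs: at ωB97M-V/def2-TZVP the same member is lower in 55, the other in none, and the call is too close in 9; this pair is one of the pairs counted for the class.

On a further pair from this class, take the difference at ωB97M-V/def2-TZVP to be its value at B3LYP-D3(BJ)/def2-SVP: within 0.9 kcal/mol of that value eight times out of ten; of the 64 ranked pairs the ranking survives in 55; a difference changes by 0.4 kcal/mol in the median, a reaction energy on its own shifts by 6.2 kcal/mol: at least twice as much; the counts compare one setting with the other and give no verdict on either level.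

For this pair the rule is off by 1.0 kcal/mol, a miss outside the 0.9 kcal/mol that covers eight pairs in ten; the tert-butoxy member lies lower at B3LYP-D3(BJ)/def2-SVP, while at ωB97M-V/def2-TZVP no lower member can be named.

How often such an estimate holds was counted on some computed cases of the class; for further cases it may hold less often.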